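Two methyl groups sit on one reacting carbon, and a methyl group and a nitro-bearing phenyl ring sit at the two ends of a triple bond in the step drawn as `C[C:9](C)=[S+:3][O-:8].C[C:5]#[C:6]c1cccc([N+](=O)[O-])c1>>C[C:9]1(C)[S:3][O:8][C:5](C)=[C:6]1c1cccc([N+](=O)[O-])c1`. The step drawn here, read from left to right, is a 1,3-dipolar cycloaddition of a sulfine (a thiocarbonyl oxide) to an alkyne.

The sulfine, `C[C:9](C)=[S+:3][O-:8]`, is a chain of three reacting atoms. C9 carries the two methyl groups and is doubly bonded to S3. S3 bears a formal positive charge and is singly bonded to O8, which bears a formal negative charge. The alkyne, `C[C:5]#[C:6]c1cccc([N+](=O)[O-])c1`, is internal: C5 carries a methyl group and C6 carries the phenyl ring. The nitro group stands on that ring at a position meta to the carbon attached to C6, and neither the ring nor the nitro group contains a reacting atom. None of the reacting atoms bears a hydrogen.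

The two ends of the sulfine chain meet the two alkyne carbons. Two bonds form, C9-C6 and O8-C5. This pairing puts O8 on the methyl-bearing carbon C5 and C9 on the phenyl-bearing carbon C6. C9-S3 drops to a single bond. C6-C5, a triple bond in the alkyne, drops to a double bond. S3-O8 is drawn as a single bond on both sides of the arrow.

The product, `C[C:5]1=[C:6](c2cccc([N+](=O)[O-])c2)[C:9](C)(C)[S:3][O:8]1`, contains a new five-membered ring, and S3 and O8 bear no formal charge in it. C9 is now a saturated carbon bearing its two methyl groups, S3 and C6. C5 bears its methyl group and O8, and C6 bears the phenyl ring and C9.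

On geometries from B3LYP-D3(BJ)/def2-SVP throughout: electronic energies in the gas phase, with barriers from the separated molecules. 23.6 kcal/mol at B3LYP/def2-SVP, 12.1 kcal/mol at B3LYP-D3(BJ)/def2-SVP: this step's barrier moves by -11.5 kcal/mol between the two. Its class, 511 steps computed alike, has a median of -8.9 kcal/mol for that change, with eight of ten from -10.6 kcal/mol to -6.8 kcal/mol: this step lies under the lower end of that span. For a next step of this class computed alike: add the class's median to the barrier at B3LYP/def2-SVP and allow for 2.1 kcal/mol: so near the sum came to the barrier at B3LYP-D3(BJ)/def2-SVP in eight of ten or more of these steps. For this step the sum did not come within the allowance: 14.7 kcal/mol, 2.6 kcal/mol from its barrier at B3LYP-D3(BJ)/def2-SVP. A basis as small as def2-SVP describes oxidised sulfur poorly. B3LYP-D3(BJ)/def2-SVP puts this step's barrier too low: on the same geometries ωB97M-V/def2-TZVP gives 22.5 kcal/mol.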